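How high is the barrier of the step in which `[O:4]=[C:1](O)O` and `[OH:2][CH:3]1C[CH2:5]1` give `O=CCCC(O)(O)O`, and how far does that number differ from one level of theory to another?

The bonds to be made are C1-C5 and O4-H2; the bonds to be broken are C5-C3 and O2-H2. In the same step, C3-O2 rises to a double bond and C1-O4 drops to a single bond. Read from the drawn structures, the ring of three carbons in the alcohol opens and the product is an open chain. One end of that chain is a carbonyl group at C3, and the other end is C1, which carries three hydroxyl groups. At the saddle point, the reacting atoms C1, C5, C3, O2, H2 and O4 form a ring of six atoms.

The saddle point and the minima on both sides were optimised at B3LYP-D3(BJ)/def2-SVP in gas phase. Every other level is a single point on those geometries. Two questions are open: what barrier does each level give for this saddle point, and how far does each stand from the geometry's own level?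

Energies are given in electronic energy at B3LYP-D3(BJ)/def2-SVP in the gas phase, unless something else is named, and a barrier is counted from the separated molecules. The answer starts from the geometry's own level, with a barrier in electronic energy above the separated molecules at B3LYP-D3(BJ)/def2-SVP in the gas phase that comes to 36.4 kcal/mol.

Three further levels remain. The one that shares its basis set with the geometry's own level comes first, and then come the two that share another basis set. The first single point yields a barrier in electronic energy above the separated molecules at B3LYP/def2-SVP//B3LYP-D3(BJ)/def2-SVP in the gas phase that comes to 41.8 kcal/mol. The second yields a barrier in electronic energy above the separated molecules at M06-2X/def2-TZVP//B3LYP-D3(BJ)/def2-SVP in the gas phase that comes to 43.6 kcal/mol. The third yields a barrier in electronic energy above the separated molecules at ωB97M-V/def2-TZVP//B3LYP-D3(BJ)/def2-SVP in the gas phase that comes to 43.8 kcal/mol.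

The second question takes the levels in the same order. Set against B3LYP-D3(BJ)/def2-SVP, B3LYP/def2-SVP//B3LYP-D3(BJ)/def2-SVP raises the barrier, counted from the separated molecules, by 5.4 kcal/mol, both in electronic energy in the gas phase. For the next level, set against B3LYP-D3(BJ)/def2-SVP, M06-2X/def2-TZVP//B3LYP-D3(BJ)/def2-SVP raises the barrier, counted from the separated molecules, by 7.2 kcal/mol, both in electronic energy in the gas phase. For the remaining level, set against B3LYP-D3(BJ)/def2-SVP, ωB97M-V/def2-TZVP//B3LYP-D3(BJ)/def2-SVP raises the barrier, counted from the separated molecules, by 7.4 kcal/mol, both in electronic energy in the gas phase.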